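Question: in the step `C[SiH:8](C)[O:5]/[CH:7]=[CH:9]\[CH:4]=[N:2]\c1ccc(Cl)cc1>>C[SiH:8](C)[N:2](c1ccc(Cl)cc1)/[CH:4]=[CH:9]\[CH:7]=[O:5]`, which bonds are made and broken, what sits at the reacting atoms, and what margin belongs on a further step of its class?

N2-Si8 forms and O5-Si8 breaks. As drawn, from left to right, this step is a 1,5-shift of a silyl group from oxygen to nitrogen.

The reactant is an open chain whose backbone runs through O5, C7, C9, C4 and N2, with a silyl ether at one end and an imine at the other. Si8 is the silicon of a dimethylsilyl group: it carries two methyl groups and one hydrogen, and its fourth partner in the reactant is O5. O5 has C7 as its other partner, a vinylic carbon with one hydrogen. At the opposite end, N2 is the imine nitrogen, with a para-chlorophenyl group as its substituent and a double bond to C4.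

The product is an open chain as well, with an aldehyde at one end and an enamine at the other. O5 is the aldehyde oxygen, and its one partner is C7. C7-O5 rises to a double bond, and C9-C7 drops to a single bond. N2-C4 drops to a single bond, and C4-C9 rises to a double bond. N2 now has three partners: Si8, C4 and the ipso carbon of the para-chlorophenyl group. Neither molecule carries a formal charge.

By reaction energy is meant the difference between the reactant and the product, each at its lowest located minimum; the energies are electronic, in the gas phase; one set of geometries, optimised at B3LYP-D3(BJ)/def2-SVP, serves both levels. This step's reaction energy is 2.2 kcal/mol at B3LYP-D3(BJ)/def2-SVP and 3.7 kcal/mol at B3LYP-D3(BJ)/def2-TZVP: the reaction energy shifts by +1.5 kcal/mol. Within the class, over 38 counted steps, the shift has its median at +1.5 kcal/mol; +1.1 kcal/mol to +2.2 kcal/mol holds eight of ten; among those counted, this step lies inside that span. As to a further step of the class, the reaction energy at B3LYP-D3(BJ)/def2-TZVP is estimated as the one at B3LYP-D3(BJ)/def2-SVP plus 1.5 kcal/mol, usually to within 0.7 kcal/mol, that span's farthest reach from its median; it is the shift's spread that the margin measures: how near either level comes to the true value is another matter. Worked on this step, 2.2 kcal/mol plus 1.5 kcal/mol makes 3.7 kcal/mol: the value at B3LYP-D3(BJ)/def2-TZVP, to the tenth; taken over unchanged, the value at B3LYP-D3(BJ)/def2-SVP would lie 1.5 kcal/mol from the one at B3LYP-D3(BJ)/def2-TZVP.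

How often such an estimate holds was counted on some computed cases of the class; for further cases it may hold less often.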